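What barrier and reaction energy does the step `[CH2:7]=[S+:2][O-:4].COC(=O)C[C:8]#[CH:3]>>COC(=O)C[C:8]1=[CH:3][O:4][S:2][CH2:7]1` have at each level of theory applied to the structures optimised at B3LYP-D3(BJ)/def2-SVP, and how far do those barriers differ from the barrier at that level?

Two bonds have to be made, C7-C8 and O4-C3, and nothing is broken outright. C7-S2 drops to a single bond, and C8-C3, the triple bond of the alkyne, becomes the double bond of the product. Reading the labels off the structures, C7 is the methylene end of `[CH2:7]=[S+:2][O-:4]`, S2 carries the formal positive charge and O4 the formal negative one. In `[CH:3]#[C:8]CC(=O)OC`, C3 is the terminal carbon with its one hydrogen, and C8 is the inner carbon, carrying the methylene group that leads to the ester group. C7 and O4 are both bonded to S2, and C8 is bonded to C3, so the new bonds close a five-membered ring of C8, C3, O4, S2 and C7. The product `COC(=O)CC1=COSC1` carries no formal charges.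

The step drawn here, read from left to right, is a 1,3-dipolar cycloaddition of a sulfine (a thiocarbonyl oxide) to an alkyne.

The saddle point and the minima on both sides were optimised at B3LYP-D3(BJ)/def2-SVP, and every other level here is a single point on those geometries. Two questions stay open. How high is the barrier at the level of the geometries? And what shift in the barrier comes with another basis set, and with another functional?

Unless the sentence names something else, read every energy as electronic energy at B3LYP-D3(BJ)/def2-SVP in the gas phase and every barrier as measured from the separated molecules.

For the saddle point the calculation arrives at an 11.4 kcal/mol barrier above the separated molecules, in electronic energy at B3LYP-D3(BJ)/def2-SVP in the gas phase. Between the two ends of the step stands a reaction energy that comes to -67.2 kcal/mol between the separate, relaxed molecules of the two sides, in electronic energy at B3LYP-D3(BJ)/def2-SVP in the gas phase.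

B3LYP-D3(BJ)/def2-TZVP comes next, another basis set on the same density functional. Its single points yield an 18.9 kcal/mol barrier above the separated molecules, in electronic energy at B3LYP-D3(BJ)/def2-TZVP//B3LYP-D3(BJ)/def2-SVP in the gas phase. The two ends of the step now stand at a reaction energy that comes to -48.1 kcal/mol between the separate, relaxed molecules of the two sides, in electronic energy at B3LYP-D3(BJ)/def2-TZVP//B3LYP-D3(BJ)/def2-SVP in the gas phase. Set against B3LYP-D3(BJ)/def2-SVP, B3LYP-D3(BJ)/def2-TZVP//B3LYP-D3(BJ)/def2-SVP raises the barrier, counted from the separated molecules, by 7.5 kcal/mol; both barriers are in electronic energy in the gas phase.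

M06-2X/def2-TZVP keeps that basis set and takes another functional. The saddle point now comes out with a 22.1 kcal/mol barrier above the separated molecules, in electronic energy at M06-2X/def2-TZVP//B3LYP-D3(BJ)/def2-SVP in the gas phase. For the two ends the result is a reaction energy that comes to -53.6 kcal/mol between the separate, relaxed molecules of the two sides, in electronic energy at M06-2X/def2-TZVP//B3LYP-D3(BJ)/def2-SVP in the gas phase. Set against B3LYP-D3(BJ)/def2-SVP, M06-2X/def2-TZVP//B3LYP-D3(BJ)/def2-SVP raises the barrier, counted from the separated molecules, by 10.7 kcal/mol; both barriers are in electronic energy in the gas phase.

ωB97X-D/6-311+G(d,p) brings a new functional and a new basis set at once. With it the saddle point has an 18.6 kcal/mol barrier above the separated molecules, in electronic energy at ωB97X-D/6-311+G(d,p)//B3LYP-D3(BJ)/def2-SVP in the gas phase. The step as a whole carries a reaction energy that comes to -62.3 kcal/mol between the separate, relaxed molecules of the two sides, in electronic energy at ωB97X-D/6-311+G(d,p)//B3LYP-D3(BJ)/def2-SVP in the gas phase. Set against B3LYP-D3(BJ)/def2-SVP, ωB97X-D/6-311+G(d,p)//B3LYP-D3(BJ)/def2-SVP raises the barrier, counted from the separated molecules, by 7.2 kcal/mol; both barriers are in electronic energy in the gas phase.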